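The groups at the reacting atoms can be read from the reaction as drawn, `C[CH:4]1OC(N)[C:2]1=O.[NH3:7]>>C[CH2:4]OC(N)[C:2](=O)[NH2:7]`. The steps of one class all share one pattern of changing bonds between the same elements; in this step a carbon-hydrogen bond forms, a carbon-nitrogen bond forms, a carbon-carbon bond breaks and a hydrogen-nitrogen bond breaks; the members are steps that start from two molecules, taken from a public data set and computed anew. For the class it counts which bonds change and which of them share an atom, nothing else in the molecules; no member has more than 10 non-hydrogen atoms. The ketone partner is a four-membered ring of one oxygen and three carbons. C4 carries a methyl group and one hydrogen, and it is bonded to the ring oxygen and to C2. C2 is the ketone carbon, doubly bonded to its oxygen outside the ring. Its two ring neighbours are C4 and the carbon that bears an amino group and is bonded to the ring oxygen. The other partner is ammonia, with N7 as its nitrogen and H7 as one of its three hydrogens. C4-C2, the ring bond between the methyl-bearing carbon and the ketone carbon, breaks, and the ring opens. N7-H7 breaks in the same step. C4-H7 forms on one side and C2-N7 forms on the other. At the saddle point C4, C2, N7 and H7 form a ring of four atoms. The product is an open chain in which C4, now with two hydrogens beside its methyl group, belongs to an ethoxy group, and C2, now bearing the amino group of N7, is the carbon of a primary amide. Geometries from B3LYP-D3(BJ)/def2-SVP; on them electronic energies in the gas phase, barriers from the separated molecules. Between M06-2X/def2-TZVP and ωB97M-V/def2-TZVP this step's barrier moves by +1.4 kcal/mol: from 49.7 kcal/mol to 51.1 kcal/mol. Over 90 steps of the class, computed alike, that change has a median of +0.6 kcal/mol; its middle eight tenths run from +0.1 kcal/mol to +1.1 kcal/mol: this step lies over the upper end of that span. For a next step computed alike expect the barrier at ωB97M-V/def2-TZVP within 0.5 kcal/mol of its barrier at M06-2X/def2-TZVP plus the class's median: the sum lay that near in eight of ten or more of the steps counted. With nothing added this step's barriers at M06-2X/def2-TZVP and at ωB97M-V/def2-TZVP lie 1.4 kcal/mol apart; the sum with the median, 50.3 kcal/mol, is 0.8 kcal/mol off, outside the allowance. This step belongs to the 90 steps counted.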